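`CO[C:2](=O)[CH-:3][N+:5](C)(C)[CH2:4]/[CH:7]=[CH:1]/C=O`

Start with what sits around the reacting atoms. C3 carries a formal negative charge and stands between the carbonyl carbon C2 of a methyl ester and the positively charged nitrogen N5. N5 also bears two methyl groups and the methylene carbon C4, which is joined to C7. C7 is double-bonded to C1, and C1 carries a formyl group.

The step as drawn is `CO[C:2](=O)[CH-:3][N+:5](C)(C)[CH2:4]/[CH:7]=[CH:1]/C=O>>CO[C:2](=O)[C@@H:3]([N:5](C)C)[C@@H:1](C=O)[CH:7]=[CH2:4]`.

As drawn, from left to right, this step is a [2,3]-sigmatropic rearrangement of an allylic sulfonium or ammonium ylide.

On paper, C1-C3 forms and C4-N5 breaks, while C7-C4 rises to a double bond and C1-C7 drops to a single bond.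

From the structures the forecaster expected the attack of C3 on C1 to be strongly assisted by the formyl group, mistaking C1 for the electrophilic end of the alkene, which in this enal is C7. The ester should make C3 less basic and keep it well aligned for overlap. From that mistaken view of C1, the forecaster reasoned that the two ends of the array were activated in complementary ways. It thought that the transition state would need little charge separation beyond that of the reactant. For the overall change, the forecaster judged that the lost conjugation of the aldehyde would cost something, but that the new carbon-carbon bond and the loss of charge should outweigh it.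

Now the energies. Barriers are counted from the minimum at the reactant end of the path; unless something else is named they are given in electronic energy, in the gas phase, at ωB97M-V/def2-TZVP//B3LYP-D3(BJ)/def2-SVP.

The saddle point sits at an 8.9 kcal/mol barrier in electronic energy above the minimum at the reactant end of the path at ωB97M-V/def2-TZVP//B3LYP-D3(BJ)/def2-SVP in the gas phase. The blind forecast of 11.0 kcal/mol for the barrier in electronic energy above the minimum at the reactant end of the path at ωB97M-V/def2-TZVP//B3LYP-D3(BJ)/def2-SVP in the gas phase came out 2.1 kcal/mol too high.

Next along the ladder of energy kinds comes a 7.7 kcal/mol barrier in electronic energy with zero-point energy above the minimum at the reactant end of the path at ωB97M-V/def2-TZVP//B3LYP-D3(BJ)/def2-SVP in the gas phase. After that stands a 7.6 kcal/mol barrier in enthalpy above the minimum at the reactant end of the path at ωB97M-V/def2-TZVP//B3LYP-D3(BJ)/def2-SVP in the gas phase.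

The figure a chemist thinks of when asking about rate comes next.

The calculation has a 7.9 kcal/mol barrier in free energy (harmonic, 1 atm) above the minimum at the reactant end of the path at ωB97M-V/def2-TZVP//B3LYP-D3(BJ)/def2-SVP in the gas phase. The other standard state gives a 7.9 kcal/mol barrier in free energy (harmonic, 1 M) above the minimum at the reactant end of the path at ωB97M-V/def2-TZVP//B3LYP-D3(BJ)/def2-SVP in the gas phase. Another treatment of the low modes gives a 7.9 kcal/mol barrier in free energy (low modes after Grimme, 1 atm) above the minimum at the reactant end of the path at ωB97M-V/def2-TZVP//B3LYP-D3(BJ)/def2-SVP in the gas phase, and with the other standard state once again there is a 7.9 kcal/mol barrier in free energy (low modes after Grimme, 1 M) above the minimum at the reactant end of the path at ωB97M-V/def2-TZVP//B3LYP-D3(BJ)/def2-SVP in the gas phase.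

The choice of method comes next. With the saddle point and the minima on both sides kept as optimised at B3LYP-D3(BJ)/def2-SVP, the barrier in electronic energy above the minimum at the reactant end of the path in the gas phase comes to 2.7 kcal/mol at B3LYP-D3(BJ)/def2-SVP, 2.5 kcal/mol at B3LYP-D3(BJ)/def2-TZVP, 7.5 kcal/mol at M06-2X/6-31G(d) and 8.9 kcal/mol at ωB97M-V/def2-TZVP. Taken one at a time, going from B3LYP-D3(BJ)/def2-SVP to B3LYP-D3(BJ)/def2-TZVP//B3LYP-D3(BJ)/def2-SVP, in electronic energy in the gas phase, moves the barrier, counted from the minimum at the reactant end of the path, by 0.2 kcal/mol, which counts as about the same. In the second comparison, going from B3LYP-D3(BJ)/def2-SVP to M06-2X/6-31G(d)//B3LYP-D3(BJ)/def2-SVP, in electronic energy in the gas phase, raises the barrier, counted from the minimum at the reactant end of the path, by 4.8 kcal/mol.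

Solvent comes last. Going from the gas phase to a conductor-like polarizable continuum model of acetonitrile at B3LYP-D3(BJ)/def2-SVP, in electronic energy, raises the barrier, counted from the minimum at the reactant end of the path, by 2.3 kcal/mol. Beside it, going from the gas phase to the SMD (solvation model based on density) continuum model of acetonitrile at B3LYP-D3(BJ)/def2-SVP, in electronic energy, raises the barrier, counted from the minimum at the reactant end of the path, by 2.6 kcal/mol. A second solvent comes next, and going from the gas phase to a conductor-like polarizable continuum model of toluene at B3LYP-D3(BJ)/def2-SVP, in electronic energy, raises the barrier, counted from the minimum at the reactant end of the path, by 1.2 kcal/mol. In its other model, going from the gas phase to the SMD (solvation model based on density) continuum model of toluene at B3LYP-D3(BJ)/def2-SVP, in electronic energy, raises the barrier, counted from the minimum at the reactant end of the path, by 1.2 kcal/mol.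

The step leads to `[CH2:4]=[CH:7][C@H:1](C=O)[C@@H:3]([C:2](=O)OC)[N:5](C)C`, where C1 and C3 are joined and N5 is a tertiary amine. The geometry's own method reports a reaction energy in electronic energy between the minima at the two ends of the path at B3LYP-D3(BJ)/def2-SVP in the gas phase that comes to -35.3 kcal/mol. The reference method reaches a reaction energy in electronic energy between the minima at the two ends of the path at ωB97M-V/def2-TZVP//B3LYP-D3(BJ)/def2-SVP in the gas phase that comes to -36.7 kcal/mol. The blind forecast of -38.0 kcal/mol for the reaction energy in electronic energy between the minima at the two ends of the path at ωB97M-V/def2-TZVP//B3LYP-D3(BJ)/def2-SVP in the gas phase came out 1.3 kcal/mol too low, which counts as a hit.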